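`CCOc1ccc(/[N:1]=[C:5](\C)[N:2]=[N+:9]=[N-:3])cc1`

Start with what sits around the reacting atoms, as you can read it off the drawing. N1 carries an ethoxyphenyl ring and is double-bonded to C5. C5 carries a methyl group and is joined to N2, and N2 opens the azide chain that runs through N9 to N3. The two ends you should watch are N1 and N3. Here is the step: `CCOc1ccc(/[N:1]=[C:5](\C)[N:2]=[N+:9]=[N-:3])cc1>>CCOc1ccc(-[n:1]2[c:5](C)[n:2][n:9][n:3]2)cc1`.

The step drawn here, read from left to right, is an azide-tetrazole ring closure.

Which bonds change? N1-N3 is the one new bond, and nothing breaks. C5-N2 gains double-bond character, and N1-C5 and N2-N9 each drop to a single bond. The product holds a ring of five atoms, four of them nitrogen.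

What would you expect from these structures alone? The forecaster reasoned that the barrier would come mainly from bending the azide and bringing N1 within range of N3. It reasoned that the ethoxyphenyl ring should help N1 attack N3. And the energy of the product? The forecaster expected the step to end below its start. It reasoned that the new ring and the new nitrogen-nitrogen bond would outweigh the imine pi bond given up.

Now you can turn to the calculation. Unless something else is named, an energy here is an electronic energy at ωB97M-V/def2-TZVP on geometries from B3LYP-D3(BJ)/def2-SVP in the gas phase, and a barrier is counted from the minimum at the reactant end of the path.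

How high is the barrier, then? The calculation gives a barrier of 14.4 kcal/mol in electronic energy above the minimum at the reactant end of the path at ωB97M-V/def2-TZVP//B3LYP-D3(BJ)/def2-SVP in the gas phase. The blind forecast of 18.0 kcal/mol for the barrier in electronic energy above the minimum at the reactant end of the path at ωB97M-V/def2-TZVP//B3LYP-D3(BJ)/def2-SVP in the gas phase came out 3.6 kcal/mol too high.

What happens when you change the method? Keeping the structures of the saddle point and of the minima on both sides as B3LYP-D3(BJ)/def2-SVP gave them, the barrier in electronic energy above the minimum at the reactant end of the path in the gas phase is 13.6 kcal/mol at B3LYP-D3(BJ)/def2-SVP, 16.2 kcal/mol at M06-2X/6-311+G(d,p), 14.7 kcal/mol at ωB97X-D/6-311+G(d,p) and 14.4 kcal/mol at ωB97M-V/def2-TZVP.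

Take two of those switches one at a time. Going from B3LYP-D3(BJ)/def2-SVP to M06-2X/6-311+G(d,p)//B3LYP-D3(BJ)/def2-SVP, in electronic energy in the gas phase, raises the barrier, counted from the minimum at the reactant end of the path, by 2.6 kcal/mol. Going from B3LYP-D3(BJ)/def2-SVP to ωB97X-D/6-311+G(d,p)//B3LYP-D3(BJ)/def2-SVP, in electronic energy in the gas phase, raises the barrier, counted from the minimum at the reactant end of the path, by 1.1 kcal/mol.

Where does the step lead? The step comes with a -13.1 kcal/mol reaction energy in electronic energy between the minima at the two ends of the path at B3LYP-D3(BJ)/def2-SVP in the gas phase. The same step carries a -19.6 kcal/mol reaction energy in electronic energy between the minima at the two ends of the path at ωB97M-V/def2-TZVP//B3LYP-D3(BJ)/def2-SVP in the gas phase. The blind forecast of -15.0 kcal/mol for the reaction energy in electronic energy between the minima at the two ends of the path at ωB97M-V/def2-TZVP//B3LYP-D3(BJ)/def2-SVP in the gas phase came out 4.6 kcal/mol too high.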